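In `C1O[CH2:5][CH:2]1[CH2:3][OH:8]>>C1O[CH2:5][CH2:3][C@H:2]1[OH:8]`, the bonds to be made are C3-C5 and O8-C2, and the bonds to be broken are C2-C5 and O8-C3. Sorted by what happens to the bonds, this step stands with steps that start from one molecule, from two public data sets, recomputed at one level, in which likewise a carbon-carbon bond forms, a carbon-oxygen bond forms, a carbon-carbon bond breaks and a carbon-oxygen bond breaks. In the steps of one class the same bonds change and the same ones share an atom; the members have at most 10 non-hydrogen atoms.

The reactant `[OH:8][CH2:3][CH:2]1CO[CH2:5]1` is an oxetane, a saturated ring of four atoms: the ring oxygen, the methylene carbon C5, the methine carbon C2 and an unlabelled methylene carbon. C5 is bonded to the ring oxygen and to C2. C2 bears one hydrogen and, outside the ring, a hydroxymethyl side chain, whose carbon is C3 and whose hydroxyl oxygen is O8. C3 is a methylene carbon bonded to C2 and O8, and O8 bears the one hydroxyl hydrogen of the molecule. At the saddle point the reacting atoms C2, C3, C5 and O8 form a ring of four atoms. The product `[OH:8][C@@H:2]1[CH2:3][CH2:5]OC1` is a tetrahydrofuran, with a new ring of five atoms in which the methylene carbon C3 stands between C5 and C2. O8 is now the hydroxyl group on C2, which also bears one hydrogen and is a stereocentre, drawn as one enantiomer.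

B3LYP-D3(BJ)/def2-SVP, gas phase, for energies, geometries and harmonic frequencies alike; in this class one molecule passes through the saddle point, and both barriers count from the minimum at the reactant end of the path. No vibration is ever at rest; what all of them keep at absolute zero is the zero-point energy, and its change enters the barrier. For this step the calculation gives 96.5 kcal/mol in electronic energy and 92.5 kcal/mol with zero-point energy: its correction is -4.0 kcal/mol. Counted over 92 of the class's steps, the correction has a median of -4.3 kcal/mol; the middle four fifths reach from -5.2 kcal/mol to -3.1 kcal/mol; the step told here lies inside that range. With 4.3 kcal/mol taken off, the electronic barrier met the barrier with zero-point energy within 1.2 kcal/mol in at least four of five counted steps; the same serves for a further step of the class. On this step the rule predicts 92.2 kcal/mol, the calculation finds 92.5 kcal/mol, 0.3 kcal/mol away, inside the margin.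

How often such an estimate holds was counted on some computed cases of the class; for further cases it may hold less often.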